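`C=[C:2](O/[CH:6]=[C:9](\C)O)[CH:8]=O`

Four atoms, C2, C6, C9 and C8, form the ring in which the bonds of this reaction change at the transition state. The reaction as drawn is `C=[C:2](O/[CH:6]=[C:9](\C)O)[CH:8]=O>>C=[C:2]1O[C@@H:6]1[C@@:9](C)(O)[CH:8]=O`. In the reactant C2 carries the methylene group, the formyl carbon C8 and the ether oxygen, and that oxygen links C2 to C6. C6 is doubly bonded to C9, and C9 bears a methyl group and a hydroxyl group. In the product C8 stands on C9, which now carries three carbon neighbours and the hydroxyl group. C2 keeps the methylene group and the ether oxygen. Read from the two drawings, C2-C6 forms, C9-C8 forms, C2-C8 breaks, and C9-C6 drops to a single bond. C2-C6 closes a ring through the ether oxygen, and the formyl group passes from C2 to C9.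

Following these bonds calls for two conventions. The level is B3LYP-D3(BJ)/def2-SVP in the gas phase and the energies are given in electronic energy, unless something else is named; a barrier is counted from the minimum at the reactant end of the path. The bond orders are of Wiberg's kind, in the IAO basis and the charges are IAO charges.

Take the pairs C2-C6, C9-C8 and C2-C8: at 1% of the stretch of the path in which the bonds change the electronic energy at B3LYP-D3(BJ)/def2-SVP in the gas phase is 25.0 kcal/mol above the minimum at the reactant end of the path, with C2-C6 at 2.12 Å (bond order 0.04), C9-C8 at 2.53 Å (0.04), C2-C8 at 1.52 Å (0.94). The pair to watch now is C9-C8, the bond that joins the formyl carbon to its new neighbour: at 50% of that stretch the energy is 72.3 kcal/mol, with C2-C6 at 1.82 Å (bond order 0.22), C9-C8 at 1.83 Å (0.45), C2-C8 at 1.59 Å (0.86). At 50% of that stretch the path is not yet at its end: the energy there lies 55.5 kcal/mol above the minimum at the product end of the path. The calculation gives a 16.8 kcal/mol reaction energy in electronic energy between the minima at the two ends of the path at B3LYP-D3(BJ)/def2-SVP in the gas phase.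

Where does the transition state lie? The transition state lies at 62% of the stretch of the path in which the bonds change. How much of the bond change has taken place there? The three forming and breaking bonds have made 51% of their change in bond order at the transition state, on average: by that measure (under 40% early, over 60% late) it is central; where it lies on the way, in per cent of the stretch, is another measure. The climb to the transition state comes out as an 82.4 kcal/mol barrier in electronic energy above the minimum at the reactant end of the path at B3LYP-D3(BJ)/def2-SVP in the gas phase. Beside it stands an 81.1 kcal/mol barrier in electronic energy above the minimum at the reactant end of the path at ωB97M-V/def2-TZVP//B3LYP-D3(BJ)/def2-SVP in the gas phase.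

Which of the two new bonds has come further at the transition state? C9-C8 is further along than C2-C6 at the transition state. And how does C9-C8 stand against C2-C8, the bond that breaks? C9-C8 is further along than C2-C8 at the transition state. The path runs in one stage. Do the bonds change together or one after the other? Along the path C9-C8 changes before C2-C8. At what place on the stretch is each of the three bonds half changed? C2-C6 is half changed at 64% of the stretch of the path in which the bonds change, C9-C8 is half changed at 51% of that stretch and C2-C8 is half changed at 70% of that stretch.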